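Notes to self on the formate fragmentation `[H]/N=[C:1](/[C:2]#[N:8])[O:4][CH:9]=O>>N=[C:1]=[C:2]=[NH:8].O=[C:9]=[O:4]`. Start with what is drawn. The reactant `[H]/N=[C:1](/[C:2]#[N:8])[O:4][CH:9]=O` has C1 at its centre. C1 carries an imine nitrogen by a double bond, the cyano group through C2, and the ester oxygen O4. O4 is bonded to the formyl carbon C9, which holds a carbonyl oxygen and the hydrogen H9. Going round from H9 through C9, O4, C1 and C2 to N8 gives six atoms, and the reacting atoms form a ring of six in the transition state.

The bond changes as drawn are these. N8-H9 forms. C9-H9 breaks. C1-O4 breaks. O4-C9 rises to a double bond, which gives `O=C=O`. C1-C2 rises to a double bond, and the C2-N8 triple bond becomes a double bond in `N=C=C=N`.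

Now what one would expect from the structures alone. The forecaster reasoned that the linear cyano group would have to be pulled toward H9 at some cost, and that its nitrogen should be a poor taker of hydrogen. It reasoned that the formyl bond to hydrogen should be hard to break while the new bond to nitrogen would be only partly made. The forecaster thought that the loss of a very stable fragment would help, and that the imine next to C1 should steady the centre left when oxygen goes. From this the forecaster expected a barrier that would be high, and it committed to a figure. The forecaster expected C1-O4 to stretch ahead of the hydrogen transfer, and it reasoned that this would make N8 a readier taker of H9. It pictured a single transition state with a path that would run in two stages, and it guessed that the saddle point would sit around the middle.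

Two conventions, then the path. For the energies: energies are given in electronic energy at B3LYP-D3(BJ)/def2-SVP in the gas phase, unless something else is named, and a barrier is counted from the minimum at the reactant end of the path. For the bonds: by bond order is meant the Wiberg bond order in the IAO basis.

At the reactant end of the stretch I look at where H9 stands between C9 and N8, and at how long the bond from C1 to oxygen is: 2% into the stretch of the path in which the bonds change, the electronic energy at B3LYP-D3(BJ)/def2-SVP in the gas phase stands at 20.6 kcal/mol above the minimum at the reactant end of the path; N8-H9 is 1.75 Å long (bond order 0.06), C9-H9 is 1.10 Å long (0.85), C1-O4 is 1.46 Å long (0.94).

Next thing to check is the top of the profile, with the same three bonds. Where is it? The transition state lies at 63% of the stretch of the path in which the bonds change. The point there: 63% into the stretch of the path in which the bonds change, the electronic energy at B3LYP-D3(BJ)/def2-SVP in the gas phase stands at 58.5 kcal/mol above the minimum at the reactant end of the path; N8-H9 is 1.30 Å long (bond order 0.45), C9-H9 is 1.34 Å long (0.45), C1-O4 is 1.97 Å long (0.33).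

One fact on the two breaking bonds at the saddle point: at the transition state, C1-O4 is further along than C9-H9. On the sequence along the whole path: the blind forecast that C1-O4 would change before C9-H9 along the path has the numbers leaning in its favour: they put C1-O4 ahead at the transition state, though not by enough on every measure for a firm call. On how the path is shaped: the forecast that the path would run in two stages does not hold: the path has a single stage. On the place of the saddle point: the forecast that the transition state would be central holds: judged by how far the bond changes have come, the transition state is central.

How high is the climb? The calculation gives a barrier of 58.5 kcal/mol in electronic energy above the minimum at the reactant end of the path at B3LYP-D3(BJ)/def2-SVP in the gas phase. A single-point energy on the same geometries gives a barrier of 69.8 kcal/mol in electronic energy above the minimum at the reactant end of the path at ωB97M-V/def2-TZVP//B3LYP-D3(BJ)/def2-SVP in the gas phase. On the height: the blind forecast of 44.0 kcal/mol for the barrier in electronic energy above the minimum at the reactant end of the path at B3LYP-D3(BJ)/def2-SVP in the gas phase came out 14.5 kcal/mol too low.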